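How high is the barrier for joining these two molecules into one new ring? Take the reaction as drawn: `O=[N+](c1cc2c(n(n(Cc3ccccc3)c2=O)C[CH:2]=[CH2:6])cc1)[O-].[O-:4][N+:7]#[C:1]c1ccc(F)cc1>>c1cccc(c1)Cn1c(c2c(ccc([N+]([O-])=O)c2)n1C[C@@H:2]1[O:4][N:7]=[C:1]([CH2:6]1)c1ccc(F)cc1)=O`. In kind, the step is a cycloaddition of a nitrile oxide to a terminal alkene.

Start with the atoms. In the substrate, C2 and C6 are the doubly bonded pair. C6 is a terminal methylene carbon, and C2 carries a methylene group joined to a ring nitrogen of the fused ring system. That ring system also bears a nitro group, a carbonyl group and a benzyl group. In the fluorophenyl nitrile oxide, the chain runs C1, N7, O4. C1 carries the fluorophenyl ring, N7 has a formal positive charge and O4 a formal negative one.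

Now, what changes in the drawing? The new bonds are C6-C1 and C2-O4. Read the drawn product and you count a new five-membered ring. Between reactants and product, C6-C2 becomes a single bond. C1-N7 is drawn triple in the reactant and double in the product, and N7-O4 is drawn single on both sides.

That leaves you with some questions. How long are the new contacts at the saddle point? How far has each bond changed there? Which molecule gives up charge to the other? Both energies and geometries rest on OrbMol v2 (a neural network potential). The potential was trained to match ωB97M-V with def2-TZVPD. Geometries and energies both include a correction from a small network trained on similar steps at the potential's target DFT level.

Take the lengths. The transition state shows C6-C1 of length 2.15 Å and C2-O4 at 2.30 Å. For comparison, the computation yields C6-C1 at 1.51 Å at the product end of the path and a C2-O4 distance of 1.45 Å at the product end of the path.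

How far has each bond changed? You need one definition for this: GFN2-xTB gave both the charges and the Wiberg bond orders. For the new bonds, the computed structure shows C6-C1 with a bond order of 0.27 in the transition state and C2-O4 with a bond order of 0.18. And the bonds present in the reactants? Here you find C6-C2 with a bond order of 1.69 in the transition structure, C1-N7 with a bond order of 2.05 and N7-O4 with a bond order of 1.37.

What about charge? The substrate has given up electron density at the transition state, and the fluorophenyl nitrile oxide has taken up electron density at the saddle point.

Now you can turn to the energies. Throughout, gas-phase electronic energy is meant, measured from the isolated molecules. So how high is the barrier we asked about? This step carries a 5.6 kcal/mol barrier. And the balance of the two sides? It comes out as an energy change of -55.3 kcal/mol, between the separated, relaxed molecules of the two sides. The barrier comes from a single initial conformer.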